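`C/[CH:7]=[CH:5]/O.C[C:1](C)=[NH:9]`

A hydroxyl group on C5 and a methyl group on C7 flank the double bond of one reactant, two methyl groups sit on C1 of the other, and the reaction as drawn is `C/[CH:7]=[CH:5]/O.C[C:1](C)=[NH:9]>>C[C:1]1(C)[NH:9][C@@H:7](C)[C@@H:5]1O`. This step is classed by the bonds that change in it: a carbon-carbon bond forms, a carbon-nitrogen bond forms, a carbon-carbon double bond becomes a single bond and a carbon-nitrogen double bond becomes a single bond; the other members are steps that start from two molecules, taken from a public data set and computed anew, that share this pattern. In the steps of one class the same bonds change and the same ones share an atom; the members have at most 10 non-hydrogen atoms.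

What are the two molecules? `C/[CH:7]=[CH:5]/O` is an enol: C5 and C7 each carry one hydrogen, and the hydroxyl and methyl groups stand trans across the double bond. `C[C:1](C)=[NH:9]` is the imine of acetone: C1 is doubly bonded to N9, and N9 carries one hydrogen.

Which atoms join? C1-C5 forms between the imine carbon and the enol carbon that bears the hydroxyl group. N9-C7 forms between the imine nitrogen and the enol carbon that bears the methyl group. C5-C7 drops to a single bond, and C1-N9 drops to a single bond.

What shape do the reacting atoms take at the saddle point? There C1, C5, C7 and N9 form a ring of four atoms.

What is new in the product, `C[C@@H:7]1[NH:9][C:1](C)(C)[C@H:5]1O`? It is an azetidine, a saturated four-membered ring holding one nitrogen. N9 is now an amine nitrogen with its hydrogen, C7 bears a methyl group and a hydrogen, C5 a hydroxyl group and a hydrogen, and C1 two methyl groups; C5 and C7 are drawn as stereocentres.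

Barriers from the separated molecules, in electronic energy, in the gas phase, on geometries optimised at B3LYP-D3(BJ)/def2-SVP. 72.4 kcal/mol at M06-2X/def2-TZVP, 72.0 kcal/mol at ωB97M-V/def2-TZVP: this step's barrier moves by -0.4 kcal/mol between the two. That move has a median of -1.0 kcal/mol in its class (85 steps computed alike) and runs from -2.0 kcal/mol to -0.4 kcal/mol in eight of ten: this step lies at the upper edge of that span. The barrier at ωB97M-V/def2-TZVP of a next step computed alike is estimated by its barrier at M06-2X/def2-TZVP with the class's median added, give or take 1.0 kcal/mol: eight of ten or more of the counted steps lay inside. Taken as it is, this step's barrier at M06-2X/def2-TZVP misses the one at ωB97M-V/def2-TZVP by 0.4 kcal/mol; the class's median added gives a sum of 71.4 kcal/mol, 0.6 kcal/mol away: within the allowance; on this step the median added makes the miss larger, not smaller. This step belongs to the 85 steps counted.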